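Study note on one step, starting from the drawing: `C[CH:3](C)[O:8][CH:4](O)[OH:5]>>O[CH:4]=[O:8].C[CH:3](C)[OH:5]`. On the left there is one molecule, built around C4, a carbon that holds one hydrogen and three oxygens. Two of those oxygens are labelled. O5 is a hydroxyl oxygen on C4, the unlabelled oxygen is a second hydroxyl on C4, and O8 is the ether oxygen that links C4 to C3. Next to O8, C3 bears two methyl groups and one hydrogen. A class here gathers steps in which the same bonds change; in this step a carbon-oxygen bond forms, two carbon-oxygen bonds break and a carbon-oxygen single bond becomes a double bond; its fellow members are steps that start from one molecule, from two public data sets, recomputed here. In the steps of one class the same bonds change and the same ones share an atom; the members have at most 10 non-hydrogen atoms.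

Now this particular step. In the reactant, O8 is bonded to both carbons, while O5 is bonded to C4 and to its hydrogen. C3 and O5 are linked only through O8 and C4, with no bond of their own. C4-O5 breaks and C3-O5 forms, so O5 changes carbon and keeps its hydrogen. C3-O8 breaks and C4-O8 rises to a double bond. At the saddle point the reacting atoms C3, O5, C4 and O8 form a ring of four atoms. Two molecules come out of the one. In formic acid, C4 now bears a double bond to O8. In isopropanol, C3 now bears the hydroxyl group of O5.

The two barriers are taken from the minimum at the reactant end of the path; one level serves throughout, B3LYP-D3(BJ)/def2-SVP, for geometries and harmonic frequencies too; free energies are for an ideal gas at 1 atm, 298.15 K; in this class one molecule passes through the saddle point. From electronic to Gibbs free energy a barrier adds three changes: zero-point energy, thermal enthalpy, and entropy times minus the temperature. The electronic barrier of this step, 64.8 kcal/mol, becomes 62.8 kcal/mol in free energy: the correction amounts to -2.0 kcal/mol. 110 steps counted for the class: a median correction of -2.1 kcal/mol, four in five between -3.4 kcal/mol and -0.9 kcal/mol; this step's correction lies inside that range. Taking 2.1 kcal/mol off the electronic barrier of each of these steps gave the one in free energy to within 1.3 kcal/mol in at least four cases in five: the margin to keep. Here: 62.7 kcal/mol with the median correction, 62.8 kcal/mol by the calculation: 0.1 kcal/mol apart, inside the margin.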